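`C[n:8]1[n:3][n:2][c:9](-c2ccccc2-c2ccccc2)[n:6]1>>C[N-:8][N+:6]#[C:9]c1ccccc1-c1ccccc1.[N:3]#[N:2]`

`CN(C)C(=O)c1ccccc1-[c:9]1[n:2][n:3][n:8](C)[n:6]1>>CN(C)C(=O)c1ccccc1[C:9]#[N+:6][N-:8]C.[N:2]#[N:3]`

Each of the two reactions drawn here, read from left to right, is a loss of dinitrogen from a 2-substituted tetrazole to a nitrile imine.

One group separates the two structures. On the benzene ring bonded to C9, the neighbouring ring carbon bears a phenyl ring in the phenyl member and a dimethylcarbamoyl group in the dimethylcarbamoyl member. The atom through which this group is attached, a carbon in both members, stands three bonds from C9, so the group sits on no reacting atom and on no neighbour of one. The benzene ring lies between it and the reacting atoms.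

Each reactant holds a five-membered ring of one carbon and four nitrogen atoms, in ring order C9, N2, N3, N8 and N6. C9 carries the substituted benzene ring and N8 carries a methyl group. In both reactions C9-N2 breaks and N8-N3 breaks, so the ring opens at two places, and no new bond between separate atoms is drawn. N2 and N3 leave as dinitrogen, joined by a triple bond. The other three ring atoms stay linked as the chain C9, N6, N8, which is the nitrile imine of the drawing: C9 and N6 are joined by a triple bond, N6 bears a formal positive charge, and N8 bears a formal negative charge along with its methyl group. C9 keeps its benzene ring, and the changed group remains in its place on that ring in the nitrile imine.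

Electronic energy and the gas phase hold for every barrier here; no structure is optimised anew for either level: the geometries are those of B3LYP-D3(BJ)/def2-SVP; no lower barrier is named where the two lie within 1.0 kcal/mol; the zero of both barriers is the reactant at its lowest located minimum. At B3LYP/def2-SVP one finds a barrier of 42.1 kcal/mol for the phenyl member and of 43.4 kcal/mol for the dimethylcarbamoyl member; the phenyl member's is the lower by 1.3 kcal/mol. At B3LYP-D3(BJ)/def2-SVP the barrier is 41.6 kcal/mol for the phenyl member and 41.9 kcal/mol for the dimethylcarbamoyl member, a gap of 0.3 kcal/mol: too close to call. The phenyl member's barrier moves by -0.5 kcal/mol from B3LYP/def2-SVP to B3LYP-D3(BJ)/def2-SVP, the dimethylcarbamoyl member's by -1.5 kcal/mol; taken as the dimethylcarbamoyl member's barrier less the phenyl member's, the gap is +1.3 kcal/mol at B3LYP/def2-SVP and +0.3 kcal/mol at B3LYP-D3(BJ)/def2-SVP, a move of 1.0 kcal/mol. Taking the counted pairs of the class together, 46 pairs of 46 reactions, a gap moves by 0.2 kcal/mol in the median where a barrier moves by 0.3 kcal/mol (sizes alone), and by 0.4 kcal/mol or less in eight pairs of ten; the order that is called at B3LYP/def2-SVP, in 25 pairs, stands at B3LYP-D3(BJ)/def2-SVP in 23, is turned round in none and is too close to call in 2; this pair is among those counted. Should a further pair of this class come up, take the gap at B3LYP/def2-SVP as the estimate of the gap at B3LYP-D3(BJ)/def2-SVP, usually to within 0.4 kcal/mol; against a gap's 0.2 kcal/mol, a barrier's own median move is 0.3 kcal/mol: more, but not twice as much; what is counted is how the change of level carries through a pair, not the error of either level. With 1.0 kcal/mol, the move of this pair's gap lies beyond the 0.4 kcal/mol that eight of ten keep; the phenyl member has the lower barrier at B3LYP/def2-SVP; at B3LYP-D3(BJ)/def2-SVP the two are too close to call.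

How often such an estimate holds was counted on some computed cases of the class; for further cases it may hold less often.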